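Question: for two computed reactions of one molecule each, what changes in the structures, and how does each barrier read when it is followed from electronic energy to free energy?

The first reaction is `C[C@@:5](N)([O:12]N)[CH2:8][CH2:3]N>>C[C@:5](N)([CH2:3]N)[CH2:8][O:12]N`, and the second reaction is `Cc1n[c:9](O)[nH:11][cH:4]1>>CC1=[C-:4][NH2+:11][C:9](O)=N1`.

What goes into the first reaction is `C[C@@:5](N)([O:12]N)[CH2:8][CH2:3]N`, an open-chain molecule. Its centre is the carbon C5, a stereocentre with four different groups: a methyl group, an amino group, an aminooxy group bound through O12, and a two-carbon chain that runs from C8 to C3 and ends in another amino group. Four bonds change, two that break and two that form. C5-O12 breaks and C8-O12 forms, and with that the aminooxy group moves from C5 to the neighbouring methylene carbon C8. C8-C3 breaks and C5-C3 forms, and with that the aminomethyl group moves the opposite way, from C8 to C5. The two groups exchange their places across the pair C5 and C8, which stay joined on both sides of the arrow. At the transition state the reacting atoms C5, C3, C8 and O12 form a ring of four atoms. The product is `C[C@:5](N)([CH2:3]N)[CH2:8][O:12]N`. In it C5 holds the methyl group, the amino group, the aminomethyl group with C3, and the methylene carbon C8, which now bears O12 and its amino group. What is there at the end and was absent at the start is a carbon skeleton branched at C5 and an oxygen on a methylene carbon. What has gone is the carbon that held a nitrogen and an oxygen at once. Every hydrogen stays on the atom that held it, and the drawing shows formal charges on neither side. How high is the barrier of this exchange in each of the five kinds of energy?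

The level is ωB97M-V/def2-TZVP on geometries from B3LYP-D3(BJ)/def2-SVP in the gas phase throughout; each barrier is counted from the minimum at the reactant end of the path. Temperature 298.15 K; zero-point and thermal terms from the frequencies at B3LYP-D3(BJ)/def2-SVP. From electronic energy to free energy, the first reaction's barrier in kcal/mol reads 93.7, 89.2 (zero-point energy added), 90.0 (enthalpy), 88.1 (free energy, harmonic, 1 atm), 88.3 (free energy, low modes after Grimme, 1 M).

The second reaction starts from `Cc1n[c:9](O)[nH:11][cH:4]1`. This molecule is a ring of five atoms, three carbons and two nitrogens, with a methyl group and a hydroxy group on two of its carbons. The hydroxy group stands on C9, which lies between the two nitrogens. N11 is the ring nitrogen that bears a hydrogen, and its other neighbour in the ring, C4, bears H4. The carbon with the methyl group comes next to C4. Two bonds change as drawn: C4-H4 breaks and N11-H4 forms. H4 thus moves from a ring carbon to the nitrogen beside it, and the heavy atoms keep their neighbours. The product is `CC1=[C-:4][NH2+:11][C:9](O)=N1`. Here N11 holds two hydrogens and is drawn with a formal positive charge, while C4 has given up its hydrogen and is drawn with a formal negative charge. The methyl group and the hydroxy group are where they were. New at the end are the two formal charges on adjacent ring atoms, in a molecule that was drawn uncharged throughout at the start. How high is the barrier of this hydrogen shift in the same five kinds of energy?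

From electronic energy to free energy, the second reaction's barrier in kcal/mol reads 92.6, 88.6 (zero-point energy added), 88.7 (enthalpy), 88.6 (free energy, harmonic, 1 atm), 88.6 (free energy, low modes after Grimme, 1 M).

Now the two side by side: one or more of the bonds that form or break in the second reaction end at a hydrogen atom, in the first reaction none does; both start from one molecule and end as one. The drawings show further points of contrast. One molecule is an open chain and the other a ring. One exchange moves two groups of heavy atoms and rebuilds the carbon skeleton, the other moves a single hydrogen and leaves the skeleton alone. One product is drawn free of formal charges, the other with a pair of them. What does zero-point energy do to each barrier? In the calculation, adding zero-point energy moves the first reaction's barrier by -4.5 kcal/mol and the second reaction's by -4.0 kcal/mol: the first reaction's step is the lower by 0.5 kcal/mol. And what happens between enthalpy and free energy? Here going from enthalpy to free energy (harmonic, 1 atm) moves the second reaction's barrier by -0.1 kcal/mol and the first reaction's by -1.9 kcal/mol: the second reaction's step is the higher by 1.8 kcal/mol. Where do the two zero-point steps stand among computed reactions of their own kind? On one side, among the 4,051 computed reactions from one molecule with no hydrogen among the atoms whose bonds form or break the zero-point step has a median of -1.8 kcal/mol and its first and last tenth at -3.3 kcal/mol and -0.8 kcal/mol: the first reaction's, -4.5 kcal/mol, lies below the first. On the other side, the second reaction's zero-point step, -4.0 kcal/mol, lies between the first and the last tenth of the 2,900 computed reactions from one molecule with a hydrogen among the atoms whose bonds form or break: median -3.7 kcal/mol, first and last tenth -5.5 kcal/mol and -2.6 kcal/mol. What does the change of standard state add?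

A move of the standard state from 1 atm to 1 M changes neither free-energy barrier: one species goes in and one saddle point comes out in each reaction.

In which order do the two barriers stand at the two ends of the walk? The computed answer is that the first reaction's barrier is the higher by 1.1 kcal/mol in electronic energy and the lower by 0.3 kcal/mol in free energy (low modes after Grimme, 1 M): the two have changed places. How does this pair stand among pairs of its kind? Against the run of pairs of this kind, of which 81 in 100 show it, the reaction with a hydrogen among the atoms whose bonds form or break does not have the lower zero-point step.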